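`C[C:10](=[O:4])[C:5](c1ccncc1)=[C:9]=[O:2].CO[C:6]#[CH:7]`

Two new bonds have to be made, O4-C6 and C9-C7, in the reaction as drawn: `C[C:10](=[O:4])[C:5](c1ccncc1)=[C:9]=[O:2].CO[C:6]#[CH:7]>>CO[c:6]1[o:4][c:10](C)[c:5](-c2ccncc2)[c:9](=[O:2])[cH:7]1`. As drawn, from left to right, this step is a [4+2] cycloaddition of an alpha-oxoketene with an alkyne to a 4H-pyran-4-one.

On the left stand two molecules. The first, `C[C:10](=[O:4])[C:5](=[C:9]=[O:2])c1ccncc1`, is a ketene: C9 carries O2 and is double-bonded to C5, and C5 holds two groups, an acetyl group and a pyridine ring joined through the carbon opposite its nitrogen. The acetyl group is built on C10, which bears a methyl group and the carbonyl oxygen O4. The second, `[CH:7]#[C:6]OC`, is methoxyacetylene, a terminal alkyne: C6 bears the methoxy group through its oxygen, and C7 bears one hydrogen.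

On the right stands one molecule, `CO[c:6]1[cH:7][c:9](=[O:2])[c:5](-c2ccncc2)[c:10](C)[o:4]1`, whose new ring has six members, five carbons and one oxygen. O4-C6 joins the former ketone oxygen to the alkyne carbon with the methoxy group, and C9-C7 joins the middle carbon of the ketene to the alkyne carbon with the hydrogen. O4 is now the ring oxygen, C9 the ring carbonyl carbon with O2, C5 the ring carbon with the pyridine ring, and C10 the ring carbon with the methyl group. No pair of bonded atoms comes apart in this step. O4-C10 drops to a single bond, and C5-C9 drops to a single bond. C10-C5 rises to a double bond. C6-C7, a triple bond on the left, is a double bond on the right.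

By reaction energy is meant the difference between the separate, relaxed molecules of the two sides; the energies are electronic, in the gas phase; the geometries come from B3LYP-D3(BJ)/def2-SVP and stay the same at both levels. From B3LYP-D3(BJ)/def2-SVP to B3LYP-D3(BJ)/def2-TZVP this step's reaction energy goes from -77.3 kcal/mol to -69.7 kcal/mol, a shift of +7.6 kcal/mol. Within the class, over 277 counted steps, the same change of level shifts the reaction energy by +7.7 kcal/mol in the median, by +7.0 kcal/mol to +8.8 kcal/mol in eight of ten; this step is among those counted and lies inside that span. For a further step of this class, add 7.7 kcal/mol to its reaction energy at B3LYP-D3(BJ)/def2-SVP to estimate the one at B3LYP-D3(BJ)/def2-TZVP, allowing 1.1 kcal/mol (how far the span above reaches from its median); it is the shift's spread that the margin measures: how near either level comes to the true value is another matter. For this step the rule yields -77.3 kcal/mol plus 7.7 kcal/mol, that is -69.6 kcal/mol; at B3LYP-D3(BJ)/def2-TZVP the calculation gives -69.7 kcal/mol; 0.1 kcal/mol apart, inside the margin.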